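Let us put `C[C:6]1=[C:7](N)C[N:3](C)[C:9]1=[O:5]` on the board and read off what sits where. It is a five-membered ring. N3 carries a methyl group and is bonded to the carbonyl carbon C9, which bears O5. C9 is bonded to C6, which carries a methyl group, and C6 is double-bonded to C7, which carries an amino group. A methylene group links C7 to N3 and completes the ring.

Now the product, `C[C:6](=[C:9]=[O:5])[C:7]1(N)C[N:3]1C`. N3-C9 breaks and N3-C7 forms. N3, C7 and the methylene carbon then make a three-membered ring, and C9 hangs on C6 alone. C7-C6 drops to a single bond, and C9-C6 rises to a double bond. The reacting atoms N3, C9, C6 and C7 form a ring of four atoms in the transition state.

What would one expect from the drawings alone? The forecaster reasoned that the reactant gives up its amide and its conjugation for a three-membered ring and a ketene. It reasoned that such a costly trade should put the transition state late and make the barrier high. On the sequence, the forecaster pictured the amide bond stretching first, with the nitrogen taking on lone-pair character. It thought that the closure onto the amino-bearing carbon would come only after that reorganisation, so it expected a path in two stages through one transition state.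

Now we walk along the path, and we need our conventions: energies are given in electronic energy at B3LYP-D3(BJ)/def2-SVP in the gas phase, unless something else is named, and a barrier is counted from the minimum at the reactant end of the path. Also, bond orders are Wiberg bond orders in the IAO basis.

We begin at the reactant end and look at the two bonds to N3. The calculation gives that at 1% of the stretch of the path in which the bonds change the electronic energy at B3LYP-D3(BJ)/def2-SVP in the gas phase is 17.3 kcal/mol above the minimum at the reactant end of the path, with N3-C7 at 2.33 Å (bond order 0.02), N3-C9 at 1.44 Å (1.01).

Next we move to the middle of the stretch and keep our eyes on the same two distances and on the energy. There at 51% of that stretch the energy is 56.4 kcal/mol, with N3-C7 at 2.14 Å (bond order 0.09), N3-C9 at 1.54 Å (0.85).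

Where do the two bonds pass their midpoints? According to the calculation, N3-C7 is half changed at 68% of the stretch of the path in which the bonds change, and N3-C9 is half changed at 69% of that stretch. On the sequence: the blind forecast that N3-C9 would change before N3-C7 along the path does not hold: along the path N3-C7 and N3-C9 change together. On the shape of the path: the forecast that the path would run in two stages does not hold: the path runs in one stage.

Where is the top? The calculation finds that the transition state lies at 72% of the stretch of the path in which the bonds change. On its position: the blind forecast that the transition state would be late holds: judged by how far the bond changes have come, the transition state is late.

How high is it? For the top of this path the calculation gives a barrier of 74.6 kcal/mol in electronic energy above the minimum at the reactant end of the path at B3LYP-D3(BJ)/def2-SVP in the gas phase. On the same geometries the second method yields a barrier of 73.9 kcal/mol in electronic energy above the minimum at the reactant end of the path at ωB97M-V/def2-TZVP//B3LYP-D3(BJ)/def2-SVP in the gas phase. On the height: the blind forecast of 55.0 kcal/mol for the barrier in electronic energy above the minimum at the reactant end of the path at B3LYP-D3(BJ)/def2-SVP in the gas phase came out 19.6 kcal/mol too low.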